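`C[SiH2:1][CH2:6][C@@H:2](C(=O)C(F)(F)F)[F:5]`

One bond has to be made and two have to be broken: Si1-F5 has to form, while Si1-C6 and C2-F5 have to break. The reaction as drawn is `C[SiH2:1][CH2:6][C@@H:2](C(=O)C(F)(F)F)[F:5]>>C[SiH2:1][F:5].O=C(C(F)(F)F)[CH:2]=[CH2:6]`. The step drawn here, read from left to right, is a four-centre beta-elimination of a 2-substituted ethylsilane.

In the reactant, Si1 carries a methyl group, two hydrogens and the methylene carbon C6. C6 is joined to C2, and C2 carries F5, one hydrogen and a carbonyl group whose carbon bears a trifluoromethyl group. C2 is a stereocentre in the reactant and part of a double bond in the second product. Si1 and F5 are linked only through C6 and C2 in the reactant, so the new bond joins two atoms that have no direct connection at the outset. The products are `C[SiH2:1][F:5]`, in which Si1 keeps its methyl group and its two hydrogens and holds F5, and `[CH2:6]=[CH:2]C(=O)C(F)(F)F`, in which C6-C2 rises to a double bond. The carbonyl group, with its trifluoromethyl group, stays on C2 as drawn, and the hydrogens on Si1, C2 and C6 stay where they are.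

The drawing leaves open where the atoms stand along the way, how high the path climbs and how the step comes out in energy. The setting, unless another is named: electronic energy, B3LYP-D3(BJ)/def2-SVP, the gas phase, with a barrier measured from the minimum at the reactant end of the path. Charges are IAO charges and bond orders are Wiberg bond orders in the IAO basis.

The atoms to watch are Si1 and F5, apart in the reactant and joined in the first product. How far apart are they, and what do Si1-C6 and C2-F5 measure, at the near end of the stretch in which the bonds change? 1% of the way along the stretch of the path in which the bonds change, the electronic energy at B3LYP-D3(BJ)/def2-SVP in the gas phase lies 10.2 kcal/mol above the minimum at the reactant end of the path; Si1-F5 measures 2.51 Å (bond order 0.05), Si1-C6 measures 1.91 Å (0.85), C2-F5 measures 1.42 Å (0.82).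

Next comes the place of the transition state. Where on the stretch does it lie? 54% of the stretch of the path in which the bonds change lies before the transition state. For Si1, C6, C2 and F5, 54% of the way along the stretch of the path in which the bonds change, the electronic energy at B3LYP-D3(BJ)/def2-SVP in the gas phase lies 38.4 kcal/mol above the minimum at the reactant end of the path; Si1-F5 measures 1.94 Å (bond order 0.35), Si1-C6 measures 2.15 Å (0.50), C2-F5 measures 1.80 Å (0.38). The path goes on beyond the point at 54% of that stretch: the energy there is still 61.1 kcal/mol above the minimum at the product end of the path. The step has a reaction energy of -22.7 kcal/mol at B3LYP-D3(BJ)/def2-SVP in the gas phase, in electronic energy, between the minima at the two ends of the path.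

How high is the barrier on the way from the reactant end? The calculation gives a barrier of 38.4 kcal/mol at B3LYP-D3(BJ)/def2-SVP in the gas phase, in electronic energy, above the minimum at the reactant end of the path, next to a barrier of 37.3 kcal/mol at ωB97M-V/def2-TZVP//B3LYP-D3(BJ)/def2-SVP in the gas phase, in electronic energy, above the minimum at the reactant end of the path.

How far has the change in bonding come at the transition state? At the transition state the three forming and breaking bonds stand, on average, at 50% of their change in bond order; under 40% counts as early and over 60% as late, so it is central; the per cent of the stretch measures something else, the place on the way. Along the path the bonds change in one stage.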